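The task is to follow the step `C1C[C:9](=[O+:3][O-:5])C1.Cc1cccc([SH:6])c1>>Cc1cccc([S:6][C:9]2([O:3][OH:5])CCC2)c1` from the reactant end to the product end, and to state where the transition state lies, how high the barrier is and how the changes in the bonds relate to one another.

The bonds to be made are C9-S6 and O5-H6, and the bond to be broken is S6-H6. C9-O3, drawn double on the left, drops to a single bond. As drawn, from left to right, this step is an addition of the S-H bond of a single thiol molecule across a carbonyl oxide, computed in the gas phase.

One reactant is `[O-:5][O+:3]=[C:9]1CCC1`. Its C9 is a member of a four-membered carbon ring and carries O3 by a double bond; O3 bears the formal positive charge and the terminal O5 the formal negative charge. The other reactant is `Cc1cccc([SH:6])c1`, a benzene ring with a methyl group and, in the meta position, the sulfur S6 with its hydrogen H6. In the product `Cc1cccc([S:6][C:9]2([O:3][OH:5])CCC2)c1`, C9 is still in the four-membered ring and now carries both S6 and O3. S6 stays on the benzene ring, O3 stays joined to O5, and O5 now carries the former H6. The atoms to watch are therefore C9, S6, H6 and O5.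

The path can now be followed through lengths, bond orders and energies. The bond orders are of Wiberg's kind, in the IAO basis. Unless the sentence names something else, read every energy as electronic energy at B3LYP-D3(BJ)/def2-SVP in the gas phase and every barrier as measured from the complex of the two partners.

Look at S6, H6 and O5, and at C9. In the calculation, the point at 1% of the stretch of the path in which the bonds change has an electronic energy at B3LYP-D3(BJ)/def2-SVP in the gas phase of 0.6 kcal/mol above the complex of the two partners, with 2.97 Å for C9-S6 (bond order 0.09), 1.71 Å for O5-H6 (0.14), 1.40 Å for S6-H6 (0.83).

Where does the transition state lie? The transition state lies at 17% of the stretch of the path in which the bonds change.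

How high is the barrier? The path has a barrier that comes to 1.0 kcal/mol in electronic energy above the complex of the two partners at B3LYP-D3(BJ)/def2-SVP in the gas phase. A second calculation gives a barrier that comes to 3.1 kcal/mol in electronic energy above the complex of the two partners at ωB97M-V/def2-TZVP//B3LYP-D3(BJ)/def2-SVP in the gas phase.

How do C9-S6, O5-H6 and S6-H6 stand against one another at the transition state? At the transition state, C9-S6, O5-H6 and S6-H6 are about equally far along. The three forming and breaking bonds have made 18% of their change in bond order at the transition state, on average: by that measure (under 40% early, over 60% late) it is early; where it lies on the way, in per cent of the stretch, is another measure.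

Do O5-H6 and S6-H6 change together or one after the other? Along the path O5-H6 and S6-H6 change together. Along the path the bonds change in one stage. On the side of H6, O5-H6 is half changed at 24% of the stretch of the path in which the bonds change, and S6-H6 is half changed at 24% of that stretch. At the carbon, C9-S6 is half changed at 39% of that stretch.

Now look again at C9, S6, H6 and O5. Here, the point at 76% of the stretch of the path in which the bonds change has an electronic energy at B3LYP-D3(BJ)/def2-SVP in the gas phase of 20.1 kcal/mol below the complex of the two partners, with 2.22 Å for C9-S6 (bond order 0.74), 0.99 Å for O5-H6 (0.76), 2.17 Å for S6-H6 (0.12). At 76% of that stretch the path is not yet at its end: the energy there lies 11.9 kcal/mol above the minimum at the product end of the path. The calculation gives a reaction energy of -32.0 kcal/mol in electronic energy between the minima at the two ends of the path at B3LYP-D3(BJ)/def2-SVP in the gas phase.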